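Which bonds have to be made and broken in `O=C[C:10]([CH:1]=[C:3]=[O:9])=[O:5].C[C:8](C(F)(F)F)=[O:7]>>C[C@@:8]1(C(F)(F)F)[O:5][C:10](C=O)=[CH:1][C:3](=[O:9])[O:7]1`? The drawing answers with two new bonds, O5-C8 and C3-O7.

The step drawn here, read from left to right, is a [4+2] cycloaddition of an alpha-oxoketene with a carbonyl compound to a 1,3-dioxin-4-one.

What are the two molecules? One partner, `[O:9]=[C:3]=[CH:1][C:10](=[O:5])C=O`, is a ketene: C3 is double-bonded to O9 and to C1, and C1 bears one hydrogen and is joined to C10. C10 is a ketone carbon, double-bonded to O5, and it also carries a formyl group. The other partner, `C[C:8](=[O:7])C(F)(F)F`, is a ketone: C8 is double-bonded to O7 and carries a methyl group and a trifluoromethyl group. Neither molecule carries a formal charge.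

Which atoms do the new bonds join? O5-C8 joins the ketone oxygen of the ketene partner to the carbonyl carbon of the other partner. C3-O7 joins the ketene carbon that bears O9 to the carbonyl oxygen of that same partner. The ketene partner brings the chain of four atoms O5, C10, C1 and C3, and the other partner brings the pair C8 and O7. The drawn product, `C[C@]1(C(F)(F)F)OC(=O)C=C(C=O)O1`, has these six atoms in a six-membered ring.

What else changes in the drawing? C10-C1 rises to a double bond. O5-C10 drops to a single bond, C1-C3 drops to a single bond, and C8-O7 drops to a single bond. O9-C3 is drawn double on both sides, as the carbonyl group of the ketene and then as the ring carbonyl group at C3. Every atom stays linked to the neighbours it had in its own molecule, and nothing comes apart altogether.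

What sits on the reacting atoms in the product? C8 carries four different groups: the methyl group, the trifluoromethyl group, O5 and O7. C10 carries the formyl group, which stands next to the ring and is drawn alike on both sides of the arrow. C1 bears its hydrogen between C10 and C3. C3 bears O9 and stands between C1 and O7.

Counted from the complex of the two partners, the energies are electronic, at B3LYP-D3(BJ)/def2-SVP in the gas phase; how far a bond has come is measured by the share made of its change in Wiberg bond order from end to end of the path.

5.2 kcal/mol is the barrier, -21.2 kcal/mol the reaction energy.

At the saddle point O5-C8 measures 2.03 Å (bond order 0.26) and C3-O7 measures 1.99 Å (bond order 0.27).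

On the mean the two forming bonds have come 27% of their way at the saddle point; the 179 steps of its class computed alike show a median of 23%, eight of ten between 17% and 31%: this step lies inside that span.

Halved at the median of their reaction energies, -23.6 kcal/mol, these steps show a median of 21% at the saddle points of the more downhill half and of 26% in the other half: in this class the bonds have come less far at the saddle points of the more downhill steps; this step is of the less downhill half.

Three classes computed alike, in the order of their median reaction energies, each with that median and with the median of how far the bonds have come at its saddle points: 33 steps of the kind a transfer of two hydrogens from a dihydroarene to an alkene, drawn as one step: -39.0 kcal/mol, 40%; this step's own class, 179 steps: -23.6 kcal/mol, 23%; 171 steps of the kind a 1,3-shift of a silyl group from carbon to oxygen: -7.8 kcal/mol, 54%.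

On a next step of this step's class allow for 8 points to either side of the class's median: eight of ten or more of its steps lie within that; less far the more downhill that next step is.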